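Student: If I see only the isocyanide `[C-:3]#[N+:9][C@H:7](C)NC` and the nitrile `CN[C@@H](C)C#N`, what should I picture for the saddle point, and how high is the barrier?

Tutor: Let us take it the way a forecaster took it who had nothing but the drawings. The forecaster pictured C7 bridging N9 and C3 in a three-membered arrangement. It reasoned that C7 would carry partial positive charge in that position. The forecaster thought that the lone pair of the methylamino nitrogen would donate into that centre, and that the methyl group would add a smaller help. A barrier eased by these two groups was therefore expected. The forecaster argued that the bridged arrangement would nevertheless be costly, since C7 would be partly detached from both partners. On the geometry, the forecaster pictured C7 about equally distant from N9 and C3, and it expected the forming bond to be slightly longer than the breaking one. The forecaster concluded that the transition state should be called central.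

Before the numbers, here is what the drawings themselves say. In the labelled reaction `CN[C@@H:7](C)[N+:9]#[C-:3]>>CN[C@@H:7](C)[C:3]#[N:9]`, C7 bears a methyl group, a methylamino group and the isocyano group, attached through N9. C7-N9 breaks and C7-C3 forms, while N9 and C3 are drawn with a triple bond on both sides. The reacting atoms C7, N9 and C3 make a ring of three atoms at the transition state.

The energies at ωB97X-D3/def2-TZVP are enthalpies in the gas phase, each side as the set optimised it: the energies and the saddle point come from the data set of Grambow, Pattanaik and Green, which checked that the motion of the imaginary mode fits the bonds that change and reports no path followed down from the saddle point. Ours, at B3LYP-D3(BJ)/def2-SVP on the set's geometries, are the bond orders (Wiberg, IAO basis), the IAO charges and any energy named at that level. The set lists the step the other way round, so the barrier at the set's level is counted from the set's energies of the saddle point and of the side told here as the reactant.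

Now set the pictures side by side, beginning with the bond that breaks. The optimised structures have C7-N9 at 1.46 Å in the reactant and C7-N9 at 2.59 Å at the transition state. On that distance, the forecast of 1.85 Å for C7-N9 was 0.74 Å too short. For the other side of the triangle the calculation finds C7-C3 at 2.35 Å, to be set beside C7-C3 at 1.49 Å in the product. The blind forecast of 1.95 Å for C7-C3 at the transition state was 0.40 Å too short. The guess that the forming bond would be slightly longer than the breaking one did not hold: it is the shorter of the two.

Distances are one measure, bond orders another. The saddle point shows C7-N9 with a bond order of 0.10 and C7-C3 with a bond order of 0.24. Expressed as shares of each bond's change: C7-N9 has made 92% of its change in bond order, and C7-C3 has made 22% of its change in bond order. At the transition state, C7-N9 is further along than C7-C3. The vibrational analysis of this structure has a single imaginary frequency of 223i cm-1.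

The charges on the cyano end can be read in pairs. C3 carries a charge of -0.11 e on C3 in the reactant and a charge of -0.33 e on C3 at the transition state. For its neighbour the computed values are a charge of -0.15 e on N9 in the reactant and a charge of -0.38 e on N9 at the transition state. The migrating carbon has a charge of 0.11 e on C7 in the reactant and a charge of 0.14 e on C7 at the transition state.

Where does that place the saddle point between the two sides? On average the two forming and breaking bonds stand at 57% of their change in bond order. As to its position, the blind forecast that the transition state would be central holds: this is a central transition state.

The energies come last. Between the isocyanide and the nitrile the calculation gives a reaction energy of -16.5 kcal/mol. The way back has a reverse barrier above the product that comes to 44.5 kcal/mol. For the step as you asked about it, the computed result is a barrier above the reactant that comes to 28.0 kcal/mol. Regarding this height, the blind forecast of 34.0 kcal/mol for the barrier was 6.0 kcal/mol too high.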